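Two bonds have to be made and one broken in `C1COC([C:8]#[CH:9])O1.C[S:6][OH:1]>>C[S@:6]([C:8](C1OCCO1)=[CH2:9])=[O:1]`: C9-H1 and C8-S6 form, and O1-H1 breaks. H1 leaves O1 of the sulfenic acid `C[S:6][OH:1]` for the terminal carbon C9 of the alkyne `[CH:9]#[C:8]C1OCCO1`, and S6 attaches to C8, the carbon that bears the five-membered ring with its two oxygen atoms. O1 stays on S6, with O1-S6 going from single to double in the drawing, and C9-C8, drawn triple in the alkyne, is drawn double in the product. As drawn, from left to right, this step is a syn addition of a sulfenic acid to an alkyne over five centres, giving the vinyl sulfoxide.

Two questions stay open. How high is the saddle point on the way from the complex of the two partners to the product? And what number does the barrier take when the kind of energy changes?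

The setting, unless another is named: electronic energy, ωB97M-V/def2-TZVP//B3LYP-D3(BJ)/def2-SVP, the gas phase; a barrier is measured from the complex of the two partners. On this footing the step faces a barrier in electronic energy above the complex of the two partners at ωB97M-V/def2-TZVP//B3LYP-D3(BJ)/def2-SVP in the gas phase that comes to 15.2 kcal/mol.

The vibrations enter next, and the zero-point term comes before any thermal one. With it the step faces a barrier in electronic energy with zero-point energy above the complex of the two partners at ωB97M-V/def2-TZVP//B3LYP-D3(BJ)/def2-SVP in the gas phase that comes to 13.7 kcal/mol. At B3LYP-D3(BJ)/def2-SVP in the gas phase, electronic energy with zero-point energy in place of electronic energy lowers the barrier, counted from the complex of the two partners, by 1.5 kcal/mol.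

What do the thermal terms contribute? Enthalpy brings a barrier in enthalpy above the complex of the two partners at ωB97M-V/def2-TZVP//B3LYP-D3(BJ)/def2-SVP in the gas phase that comes to 12.5 kcal/mol. At B3LYP-D3(BJ)/def2-SVP in the gas phase, enthalpy in place of electronic energy lowers the barrier, counted from the complex of the two partners, by 2.7 kcal/mol.

Free energy is the next kind, taken to begin with in its harmonic form. The calculation arrives at a barrier in free energy (harmonic, 1 atm) above the complex of the two partners at ωB97M-V/def2-TZVP//B3LYP-D3(BJ)/def2-SVP in the gas phase that comes to 15.7 kcal/mol. At B3LYP-D3(BJ)/def2-SVP in the gas phase, free energy (harmonic, 1 atm) in place of electronic energy moves the barrier, counted from the complex of the two partners, by 0.5 kcal/mol, which counts as about the same.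

The treatment of low modes after Grimme gives each vibration an entropy between that of a harmonic oscillator and that of a free rotor, closer to the rotor the softer the vibration, while zero-point energy and enthalpy stay harmonic. This treatment brings a barrier in free energy (low modes after Grimme, 1 atm) above the complex of the two partners at ωB97M-V/def2-TZVP//B3LYP-D3(BJ)/def2-SVP in the gas phase that comes to 15.0 kcal/mol. At B3LYP-D3(BJ)/def2-SVP in the gas phase, free energy (low modes after Grimme, 1 atm) in place of electronic energy moves the barrier, counted from the complex of the two partners, by 0.2 kcal/mol, which counts as about the same.

The standard state is the remaining choice. For the harmonic treatment, the molar standard state brings a barrier in free energy (harmonic, 1 M) above the complex of the two partners at ωB97M-V/def2-TZVP//B3LYP-D3(BJ)/def2-SVP in the gas phase that comes to 15.7 kcal/mol. For the treatment after Grimme, it brings a barrier in free energy (low modes after Grimme, 1 M) above the complex of the two partners at ωB97M-V/def2-TZVP//B3LYP-D3(BJ)/def2-SVP in the gas phase that comes to 15.0 kcal/mol.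

Where does the step lead? It ends in the vinyl sulfoxide `C=C(C1OCCO1)[S@@](C)=O`. The calculation reports a -20.8 kcal/mol reaction energy in electronic energy between the minima at the two ends of the path at B3LYP-D3(BJ)/def2-SVP in the gas phase. The path closes with a -28.4 kcal/mol reaction energy in electronic energy between the minima at the two ends of the path at ωB97M-V/def2-TZVP//B3LYP-D3(BJ)/def2-SVP in the gas phase.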